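The bonds to break and to rebuild all stand in this reaction: `O=[S@@:1]1[CH2:7][CH:8]=[CH:9][CH2:4][O:5]1>>O=[S:1]=[O:5].[CH2:7]=[CH:8][CH:9]=[CH2:4]`. The step drawn here, read from left to right, is a retro-hetero-Diels-Alder loss of sulfur dioxide from a sultine to a diene.

Start with the molecule on the left, `O=[S@@:1]1[CH2:7][CH:8]=[CH:9][CH2:4][O:5]1`, and walk around its ring: S1, C7, C8, C9, C4, O5, and back to S1. That makes a six-membered ring holding one carbon-carbon double bond, drawn between C8 and C9. S1 is joined to three atoms: the methylene carbon C7, the ring oxygen O5, and an oxygen outside the ring, held by a double bond. The drawing fixes the configuration at S1. C7 and C4 are both methylene carbons with two hydrogens each, and C8 and C9 carry one hydrogen each. The ring has no substituent on any carbon, so the oxygen on S1 is the only atom outside the ring apart from the hydrogens.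

Two bonds break: C7-S1, which ties sulfur to carbon, and C4-O5, which ties the ring oxygen to carbon. With both gone, the ring has opened into two molecules. One is `O=[S:1]=[O:5]`, where O5-S1 rises to a double bond and S1 bears two doubly bonded oxygens and no carbon, and its stereocentre is gone. The other is `[CH2:7]=[CH:8][CH:9]=[CH2:4]`, an open chain of four carbons, where C7-C8 rises to a double bond, C9-C4 rises to a double bond, and C8-C9 drops to a single bond. At the transition state the reacting atoms form a ring of six atoms, and its shape is endo.

Geometries from B3LYP-D3(BJ)/def2-SVP; on them electronic energies in the gas phase, barriers from the reactant at its lowest located minimum. At M06-2X/def2-TZVP this step's barrier is 26.4 kcal/mol, at ωB97M-V/def2-TZVP 26.0 kcal/mol: a move by -0.4 kcal/mol. Its class, 78 steps computed alike, has a median of -0.1 kcal/mol for that change, with eight of ten from -0.9 kcal/mol to +0.5 kcal/mol: this step lies inside that span. The class's median move, -0.1 kcal/mol, is small: what counts on a next step of this class computed alike is the allowance: the barrier at M06-2X/def2-TZVP with the median added came within 0.8 kcal/mol of the barrier at ωB97M-V/def2-TZVP in eight of ten or more of these steps. For this step the sum is 26.3 kcal/mol and the barrier at ωB97M-V/def2-TZVP 26.0 kcal/mol: 0.3 kcal/mol apart, within the allowance.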